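Start with the groups as drawn: `CO[C@H:8]1[CH:4]=[C:7](Cc2ccccc2)[C:5]1=O>>CO/[CH:8]=[CH:4]/[C:7](Cc1ccccc1)=[C:5]=O`. The left side is a four-membered ring of C8, C4, C7 and C5. C8 carries a methoxy group and one hydrogen, and it is bonded to the carbonyl carbon C5. Next to C5 sits C7, which carries a benzyl group and shares the ring's double bond with C4, and C4 carries one hydrogen. The right side has no ring apart from the phenyl of the benzyl group. C5-C8 breaks, C4-C8 rises to a double bond, C7-C4 drops to a single bond, and C5-C7 rises to a double bond. That leaves C5 with two double bonds, one to C7 and one to oxygen, and it puts the methoxy group on the end of a new carbon-carbon double bond. As drawn, from left to right, this step is an electrocyclic ring opening of a cyclobutenone to a vinylketene.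

With only these drawings in hand, the forecaster reasoned that one bond would be lost and none gained, with the rest a shift of pi electrons. It expected a single event with one transition state and no intermediate, so the path should run in one stage. The forecaster expected a transition state near the middle of the path, with C5-C8 stretched and the new pi bonds partly formed. The forecaster argued that the methoxy group on C8 would turn outward and ease the opening of the ring. The barrier should then be the price of opening such a ring, eased by that methoxy group.

Now for the energies along the path: what follows is electronic energy at B3LYP-D3(BJ)/def2-SVP in the gas phase wherever nothing else is named, with each barrier counted from the minimum at the reactant end of the path. Charges are IAO charges and bond orders are Wiberg bond orders in the IAO basis. The bond to watch on the climb is C5-C8: at 49% of the stretch of the path in which the bonds change the electronic energy at B3LYP-D3(BJ)/def2-SVP in the gas phase is 21.8 kcal/mol above the minimum at the reactant end of the path, with C5-C8 at 2.01 Å (bond order 0.52).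

Where does the transition state lie? The transition state comes at 56% of the stretch of the path in which the bonds change. The blind forecast that the transition state would be central holds: judged by how far the bond changes have come, the transition state is central.

How high is the climb? The calculation puts it at a barrier of 22.8 kcal/mol in electronic energy above the minimum at the reactant end of the path at B3LYP-D3(BJ)/def2-SVP in the gas phase, beside a barrier of 26.7 kcal/mol in electronic energy above the minimum at the reactant end of the path at ωB97M-V/def2-TZVP//B3LYP-D3(BJ)/def2-SVP in the gas phase. As for the height, the blind forecast of 24.0 kcal/mol for the barrier in electronic energy above the minimum at the reactant end of the path at B3LYP-D3(BJ)/def2-SVP in the gas phase was 1.2 kcal/mol too high, which counts as a hit. Turning to the course of the reaction: the blind forecast that the path would run in one stage holds: along the path the bonds change in one stage.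

Then comes C5-C8 once more: at 75% of the stretch of the path in which the bonds change the electronic energy at B3LYP-D3(BJ)/def2-SVP in the gas phase is 17.4 kcal/mol above the minimum at the reactant end of the path, with C5-C8 at 2.29 Å (bond order 0.18). The point at 75% of that stretch is not the path's end: its energy stands 21.4 kcal/mol above the minimum at the product end of the path. The whole step has a reaction energy of -4.0 kcal/mol in electronic energy between the minima at the two ends of the path at B3LYP-D3(BJ)/def2-SVP in the gas phase.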